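Look at the alkene in `[N-:3]=[N+:7]=[O:1].COC[C:8](C)=[CH2:5]>>COC[C@@:8]1(C)[O:1][N:7]=[N:3][CH2:5]1`: C8 carries a methyl group and a methoxymethyl group, and C5 is a methylene end. What does the other molecule bring? It is a chain of three atoms, with the formal negative charge on N3, the formal positive charge on N7 in the middle, and O1 at the far end. As drawn, from left to right, this step is a 1,3-dipolar cycloaddition of nitrous oxide to an alkene.

What do you find on the product side? You find one molecule, `COC[C@:8]1(C)[CH2:5][N:3]=[N:7][O:1]1`, with a ring of five atoms running C8, O1, N7, N3, C5. Which bonds are new? O1-C8 forms, and N3-C5 forms. And which are gone? You lose no bond outright: C8-C5 drops to a single bond, and O1-N7 drops to a single bond. The product carries no formal charges. C8 now holds four different partners, the methyl group, the methoxymethyl group, O1 and C5, and it is drawn with one configuration.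

One set of geometries, optimised at B3LYP-D3(BJ)/def2-SVP, serves both levels; a reaction energy is the difference between the separate, relaxed molecules of the two sides; the energies are electronic, in the gas phase. From B3LYP-D3(BJ)/def2-SVP to B3LYP-D3(BJ)/def2-TZVP this step's reaction energy goes from -10.4 kcal/mol to -6.1 kcal/mol: a shift of +4.3 kcal/mol. Among the 284 steps counted for this class, the same change of level shifts the reaction energy by +4.0 kcal/mol in the median, by +3.4 kcal/mol to +4.7 kcal/mol in eight of ten; among those counted, this step lies inside that span. With a further step of this class in hand, the estimate of the reaction energy at B3LYP-D3(BJ)/def2-TZVP is the value at B3LYP-D3(BJ)/def2-SVP plus 4.0 kcal/mol, give or take 0.7 kcal/mol (how far that span reaches from its median); that margin is on the change of level alone. For this step the rule yields -10.4 kcal/mol plus 4.0 kcal/mol, that is -6.4 kcal/mol, where B3LYP-D3(BJ)/def2-TZVP gives -6.1 kcal/mol, 0.3 kcal/mol away, inside the margin; without the median shift the two values lie 4.3 kcal/mol apart.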